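Notes to self on `C=[C:1](C=O)[N+:8]#[C-:7]>>C=[C:1](C=O)[C:7]#[N:8]`. Start from the drawing. C1 is a vinylic carbon that carries three things: a terminal methylene end through a double bond, a formyl group, and the isocyano group, attached through N8. C7 is the terminal carbon of that group; it bears the formal negative charge and N8 the formal positive one. In the product `C=[C:1]([C:7]#[N:8])C=O` the same two atoms are still joined by a triple bond, but now C7 is the atom attached to C1 and N8 is the free end, with no formal charges left.

So the bookkeeping is short. C1-N8 breaks. C1-C7 forms. The methylene end and the formyl group keep their drawn bonds on both sides. For the unit of C7 and N8 to swing round on C1, all three atoms have to be in contact at once, and at the saddle point the reacting atoms form a ring of three atoms: C1, C7 and N8.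

The saddle point and the minima on both sides of it were optimised at B3LYP-D3(BJ)/def2-SVP; every other level is a single point on those geometries. A convention for the energies is needed here: unless something else is named, an energy here is an electronic energy at B3LYP-D3(BJ)/def2-SVP in the gas phase, and a barrier is counted from the minimum at the reactant end of the path.

Questions to carry along. How high is the barrier for this swing of the group? How much does the number depend on the level named with it? And what does the dispersion term contribute by itself?

The dispersion term can be taken alone: at B3LYP-D3(BJ)/def2-SVP, in electronic energy, the D3(BJ) dispersion term moves the barrier, counted from the minimum at the reactant end of the path, by 0.2 kcal/mol, which counts as about the same.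

Now the two remaining levels. For the step at hand, going from B3LYP-D3(BJ)/def2-SVP to M06-2X/def2-TZVP//B3LYP-D3(BJ)/def2-SVP, in electronic energy in the gas phase, lowers the barrier, counted from the minimum at the reactant end of the path, by 4.6 kcal/mol. Then, going from B3LYP-D3(BJ)/def2-SVP to ωB97M-V/def2-TZVP//B3LYP-D3(BJ)/def2-SVP, in electronic energy in the gas phase, lowers the barrier, counted from the minimum at the reactant end of the path, by 5.4 kcal/mol.

Now the barriers themselves, for the notebook: on the geometries optimised at B3LYP-D3(BJ)/def2-SVP, the saddle point's and those of the minima on both sides, the barrier in electronic energy above the minimum at the reactant end of the path in the gas phase comes to 42.0 kcal/mol at B3LYP-D3(BJ)/def2-SVP, 41.8 kcal/mol at B3LYP/def2-SVP, 37.4 kcal/mol at M06-2X/def2-TZVP and 36.6 kcal/mol at ωB97M-V/def2-TZVP.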